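`c1ccc([N+:7](=[CH2:1])[O-:5])cc1.CC/[CH:4]=[CH:8]/C=O>>CC[C@H:4]1[O:5][N:7](c2ccccc2)[CH2:1][C@@H:8]1C=O`

`C=CC[N+:7](=[CH2:1])[O-:5].CC/[CH:4]=[CH:8]/C=O>>C=CC[N:7]1[CH2:1][C@H:8](C=O)[C@@H:4](CC)[O:5]1`

Taken from left to right as drawn, each of the two reactions is a 1,3-dipolar cycloaddition of a nitrone to an alkene.

Both the phenyl member and the allyl member take the same alkene on the left-hand side: a short chain with C4 and C8 joined by a double bond, an ethyl group on C4 and a formyl group on C8. Both also end in the same kind of ring on the right-hand side, five atoms in the order C1, N7, O5, C4, C8. The other molecule on the left-hand side is the nitrone, in which C1 is a methylene end double-bonded to N7, and N7 carries O5. As drawn, N7 has a formal positive charge and O5 a formal negative charge. The right-hand side is one neutral molecule, with neither charge. It has two bonds that the left-hand side lacks, C1-C8 and O5-C4, and these two new bonds close the ring. C1-N7 drops to a single bond, and C8-C4 drops to a single bond. C4 and C8 are drawn as stereocentres on the right-hand side. One group is changed from one member to the other, the group on N7: a phenyl ring in the phenyl member, joined through a ring carbon, and an allyl group in the allyl member, joined through its methylene carbon. On both sides it sits directly on N7, an atom whose bonds change. On the right-hand side N7 is the ring nitrogen, so the group stands next to C1 and O5 and three bonds from C4 and C8.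

Two reaction energies within 1.0 kcal/mol of each other are too close to call; otherwise the more negative one is named as the lower; right-hand side less left-hand side, taken between the separate, relaxed molecules of the two sides: that is either member's reaction energy; gas phase and electronic energy are common to the four reaction energies; structures are not part of the comparison: reactants and products are those optimised at B3LYP-D3(BJ)/def2-SVP for both levels.

The reaction energies at B3LYP/def2-SVP are -25.0 kcal/mol (the phenyl member) and -21.7 kcal/mol (the allyl member); the two differ by 3.3 kcal/mol, with the phenyl member the lower.

Taken at B3LYP-D3(BJ)/def2-SVP, the reaction energy is -32.9 kcal/mol in the phenyl member's case and -28.0 kcal/mol in the allyl member's; the difference comes to 4.9 kcal/mol, and the lower value belongs to the phenyl member.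

The difference, the allyl member's reaction energy less the phenyl member's, is itself a reaction energy: that of a formal exchange, the allyl member's reaction run forwards and the phenyl member's run backwards.

On going from B3LYP/def2-SVP to B3LYP-D3(BJ)/def2-SVP the reaction energy of the phenyl member shifts by -7.9 kcal/mol, the one of the allyl member by -6.3 kcal/mol; that takes the difference from +3.3 kcal/mol to +4.9 kcal/mol: a change of 1.6 kcal/mol.

The count for this class covers 542 pairs built from 654 reactions: this change of level shifts a reaction energy by 7.2 kcal/mol and the difference within a pair by 0.6 kcal/mol, median sizes; in eight pairs out of ten the difference changes by at most 1.2 kcal/mol; ranking is possible at B3LYP/def2-SVP for 382 pairs: at B3LYP-D3(BJ)/def2-SVP the ranking comes out the same in 344, opposite in 2, too close to call in 36; the pairs counted for the class include this pair.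

On a further pair from this class, estimate the difference at B3LYP-D3(BJ)/def2-SVP by the one at B3LYP/def2-SVP; eight times out of ten the two lie within 1.2 kcal/mol; the ranking is kept in 344 of 382 ranked pairs; for a single reaction energy the median shift is 7.2 kcal/mol: at least twice a difference's 0.6 kcal/mol; the 1.2 kcal/mol reflects how the differences scatter, not how accurate either level is.

This pair's own difference changes by 1.6 kcal/mol between the two settings, outside the rule's 1.2 kcal/mol; and the phenyl member keeps the lower reaction energy from B3LYP/def2-SVP to B3LYP-D3(BJ)/def2-SVP.

How often such an estimate holds was counted on some computed cases of the class; for further cases it may hold less often.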